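`CO[c:3]1nc[cH:7][n:1][n:6]1.Fc1ccc(C[C:9]#[CH:8])cc1`

In the left-hand molecule a methoxy group sits on C3, a carbon of a six-membered ring with three nitrogens. The ring neighbours of C3 are N6 and an unlabelled ring nitrogen. C7 carries a hydrogen and is bonded to N1, and N1 is bonded to N6. In the alkyne, C8 is the terminal carbon and carries a hydrogen, while C9 carries a methylene group attached to a phenyl ring with a fluorine opposite that methylene. The step as drawn is `CO[c:3]1nc[cH:7][n:1][n:6]1.Fc1ccc(C[C:9]#[CH:8])cc1>>CO[c:3]1nc[cH:7][c:9](Cc2ccc(F)cc2)[cH:8]1.[N:1]#[N:6]`.

Two bonds form, C3-C8 and C7-C9, and two bonds break, C3-N6 and N1-C7. N1 and N6 leave as dinitrogen. The methoxy group stays on C3, and the new six-membered ring holds one nitrogen.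

What kind of step is this, and what does its path do?

As drawn, from left to right, this step is a Diels-Alder reaction of a triazine or pyridazine with an alkyne in which dinitrogen leaves in the same kinetic step.

From the saddle point the path followed at this level leads down to the aromatic ring and dinitrogen and passes the bicyclic adduct's geometry without stopping at a minimum.

Where do the geometries come from? The saddle point and the minima on both sides were optimised at B3LYP-D3(BJ)/def2-SVP in the gas phase, and every other level here is a single point on those geometries.

What does a change of level do to the barrier? For the energies ahead, unless the sentence names something else, read every energy as electronic energy at B3LYP-D3(BJ)/def2-SVP in the gas phase and every barrier as measured from the separated molecules. Take the first single-point level: from B3LYP-D3(BJ)/def2-SVP to B3LYP/6-31G(d)//B3LYP-D3(BJ)/def2-SVP the barrier, counted from the separated molecules, rises by 9.2 kcal/mol; both barriers are in electronic energy in the gas phase. Next in line, from B3LYP-D3(BJ)/def2-SVP to B3LYP/def2-SVP//B3LYP-D3(BJ)/def2-SVP the barrier, counted from the separated molecules, rises by 10.9 kcal/mol; both barriers are in electronic energy in the gas phase. For a change of basis set alone, from B3LYP-D3(BJ)/def2-SVP to B3LYP-D3(BJ)/6-31G(d)//B3LYP-D3(BJ)/def2-SVP the barrier, counted from the separated molecules, falls by 1.7 kcal/mol; both barriers are in electronic energy in the gas phase. For a change of both functional and basis set, from B3LYP-D3(BJ)/def2-SVP to ωB97M-V/def2-TZVP//B3LYP-D3(BJ)/def2-SVP the barrier, counted from the separated molecules, rises by 3.3 kcal/mol; both barriers are in electronic energy in the gas phase. The last single point is also a change of both: from B3LYP-D3(BJ)/def2-SVP to ωB97X-D/def2-TZVP//B3LYP-D3(BJ)/def2-SVP the barrier, counted from the separated molecules, rises by 6.3 kcal/mol; both barriers are in electronic energy in the gas phase.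

How high, then, is the barrier at each level? Taken one by one, on the geometries optimised at B3LYP-D3(BJ)/def2-SVP, the saddle point's and those of the minima on both sides, the barrier in electronic energy above the separated molecules in the gas phase comes to 21.1 kcal/mol at B3LYP-D3(BJ)/def2-SVP, 30.3 kcal/mol at B3LYP/6-31G(d), 32.0 kcal/mol at B3LYP/def2-SVP, 19.4 kcal/mol at B3LYP-D3(BJ)/6-31G(d), 24.4 kcal/mol at ωB97M-V/def2-TZVP and 27.4 kcal/mol at ωB97X-D/def2-TZVP.

And what separates the two sides of the reaction? The geometry's own level comes first, with a -98.7 kcal/mol reaction energy at B3LYP-D3(BJ)/def2-SVP in the gas phase, in electronic energy, between the separate, relaxed molecules of the two sides. The next two single points give a -95.5 kcal/mol reaction energy at B3LYP/6-31G(d)//B3LYP-D3(BJ)/def2-SVP in the gas phase, in electronic energy, between the separate, relaxed molecules of the two sides and a -94.9 kcal/mol reaction energy at B3LYP/def2-SVP//B3LYP-D3(BJ)/def2-SVP in the gas phase, in electronic energy, between the separate, relaxed molecules of the two sides. Then stands a -99.2 kcal/mol reaction energy at B3LYP-D3(BJ)/6-31G(d)//B3LYP-D3(BJ)/def2-SVP in the gas phase, in electronic energy, between the separate, relaxed molecules of the two sides. After it come a -100.6 kcal/mol reaction energy at ωB97M-V/def2-TZVP//B3LYP-D3(BJ)/def2-SVP in the gas phase, in electronic energy, between the separate, relaxed molecules of the two sides and a -99.9 kcal/mol reaction energy at ωB97X-D/def2-TZVP//B3LYP-D3(BJ)/def2-SVP in the gas phase, in electronic energy, between the separate, relaxed molecules of the two sides.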